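To see which bonds have to be made and broken, you read the atom labels in `COC(OC)[C:6]1=[CH:9][CH2:8]N(C)[CH2:1]1>>COC(OC)[c:6]1[cH:9][cH:8]n(C)[cH:1]1.[H][H]`. The step drawn here, read from left to right, is a loss of dihydrogen from a five-membered ring (a 1,4-elimination across the ring).

Take the left side. What is the reactant? `COC(OC)C1=CCN(C)C1` is a five-membered ring of one nitrogen and four carbons, with one carbon-carbon double bond. In its labelled form, `COC(OC)[C:6]1=[CH:9][CH2:8]N(C)[CH2:1]1`, you walk round the ring from C6 to C9, from C9 to C8, from C8 to the nitrogen, from the nitrogen to C1, and from C1 back to C6. C6 and C9 carry the double bond. C8 and C1 are the two ring carbons bonded to the nitrogen, and each of them carries two hydrogens: H8 is one of the pair on C8, and H1 is one of the pair on C1.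

And the right side? Two molecules stand there: `COC(OC)c1ccn(C)c1`, a pyrrole, and `[H][H]`, dihydrogen. Count the ring of the pyrrole and you find five atoms again, the same nitrogen and the same four carbons.

Which bonds go? Two bonds break, H8-C8 and C1-H1. Which bond is made? One bond forms, H8-H1, and it is the bond of the dihydrogen molecule. What becomes of the ring bonds between the carbons? C8-C9 rises to a double bond, C6-C1 rises to a double bond, and C9-C6 drops to a single bond. Each of C8 and C1 keeps one hydrogen in the product.

Now, what do the reacting atoms bear? On C6 you find the one substituent on a ring carbon, a dimethoxymethyl group: a carbon with one hydrogen and two methoxy groups. That group stands right next to C1, the carbon that gives up H1. C9 sits next to C8, the carbon that gives up H8, and C9 bears only a hydrogen. The ring nitrogen, bonded to both C1 and C8, bears a methyl group. You will find the methyl group and the dimethoxymethyl group drawn the same way on both sides of the arrow.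

At B3LYP-D3(BJ)/def2-SVP in the gas phase: electronic energies, counted from the minimum at the reactant end of the path; a bond's progress is the share made of its change in Wiberg bond order between the path's two ends. 44.7 kcal/mol is the barrier, +1.7 kcal/mol the reaction energy. The saddle point has H8-H1 at 1.13 Å (bond order 0.39), H8-C8 at 1.50 Å (bond order 0.48) and C1-H1 at 1.49 Å (bond order 0.49). 44%: so far, on the mean, the three forming and breaking bonds have come at the saddle point; over 128 steps of the class, computed alike, the median is 47%, and the middle eight tenths run from 45% to 55%: this step lies at the lower edge of that span. Cut in two at their median reaction energy, +10.1 kcal/mol, these steps part so: the less uphill half has its saddle points at a median of 45%, the other half at 48%: in this class the bonds have come less far at the saddle points of the less uphill steps; this step is of the less uphill half. Its class beside two others computed alike, in the order of their median reaction energies; each gives that median and the median of how far the bonds have come at the saddle points: an epoxidation of an alkene by a peracid (the Prilezhaev reaction), 120 steps: -52.6 kcal/mol, 28%; a propargyl Claisen-type [3,3]-sigmatropic rearrangement to an allene, 120 steps: -24.9 kcal/mol, 38%; this step's class, 128 steps: +10.1 kcal/mol, 47%.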